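`C/[C:1](O)=[C:9](/N)[CH2:6][OH:8]`

Question: which bonds change in this step, and how far is its barrier corrected among the steps of its class? The ring of four atoms in which the bonds change at the saddle point is C1, C9, C6 and O8 of the reaction `C/[C:1](O)=[C:9](/N)[CH2:6][OH:8]>>C[C:1](O)([OH:8])[C:9](N)=[CH2:6]`. A class here gathers steps in which the same bonds change; in this step a carbon-oxygen bond forms, a carbon-oxygen bond breaks, a carbon-carbon single bond becomes a double bond and a carbon-carbon double bond becomes a single bond; its fellow members are steps that start from one molecule, from two public data sets, recomputed here. The sorting looks at the changing bonds and at which of them share an atom, at nothing beyond in the molecule; the members hold up to 10 non-hydrogen atoms. The reactant is an open chain of four carbon atoms, neutral as drawn, with a double bond between C1 and C9. C1 bears a methyl group and a hydroxyl group, and C9 bears an amino group, so each end of the double bond carries a heteroatom. Neither C1 nor C9 bears a hydrogen atom. C9 is also joined to the methylene carbon C6, and C6 carries the hydroxyl oxygen O8. O8 and C1 stand three bonds apart in the reactant, along the path through C6 and C9. In the step, C1-O8 forms and C6-O8 breaks. C1-C9 drops to a single bond and C6-C9 rises to a double bond. Reactant and product hold the same atoms, and one molecule gives one molecule. New in the product are the second hydroxyl group on C1 and the terminal methylene group at C6: C1 now bears two hydroxyl groups, and C6 is double-bonded to C9. One level throughout, B3LYP-D3(BJ)/def2-SVP, geometries and harmonic frequencies included; 298.15 K, an ideal gas at 1 atm; in this class one molecule passes through the saddle point; each barrier is taken from the minimum at the reactant end of the path. Zero-point energy, thermal enthalpy and entropy all change on the way up; the first two changes, and minus the temperature times the third, make the electronic barrier a free energy of activation. -2.7 kcal/mol: that is the correction of this step, whose barrier is 59.9 kcal/mol in electronic energy and 57.2 kcal/mol in free energy. 284 steps of the class are counted: their median correction is -2.2 kcal/mol, and four of five run from -3.3 kcal/mol to -0.7 kcal/mol; this step's correction lies inside that range. To estimate a further step of this class, take 2.2 kcal/mol off its electronic barrier and expect to be within 1.5 kcal/mol, as for at least four in five counted steps. The rule's answer for this step is 57.7 kcal/mol, the calculated barrier 57.2 kcal/mol; they part by 0.5 kcal/mol: inside the margin.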